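`C/[C:6](N)=[C:8](\C)C/[N:7]=[CH:2]/N`

Four reacting atoms, C2, C6, C8 and N7, make up the ring at the saddle point of this step, and the step as drawn is `C/[C:6](N)=[C:8](\C)C/[N:7]=[CH:2]/N>>C[C:6]1(N)[CH:2](N)[N:7]2C[C:8]21C`.

Read the reactant atom by atom. C6 and C8 share a double bond. C6 carries an amino group and a methyl group, while C8 carries a methyl group and a methylene carbon. That methylene carbon is bonded to N7, and N7 has a double bond to C2, which carries another amino group and one hydrogen.

Now the product side. There are two new bonds: C6-C2 forms and C8-N7 forms, both in the same step. C6-C8 drops to a single bond, and C2-N7 drops to a single bond. Nothing leaves the molecule, and the hydrogen on C2 stays on C2. The methylene carbon now belongs to a three-membered ring with C8 and N7.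

The saddle point and the minima on both sides were optimised at B3LYP-D3(BJ)/def2-SVP in gas phase. The other levels here, B3LYP/def2-SVP, M06-2X/def2-TZVP and ωB97M-V/def2-TZVP, are single points on those geometries. Note to self: a barrier is always a barrier at some level, so every number keeps its level's name attached.

Open questions for later me. How high is the barrier for this step? What does each of the other levels do to it? And what do the same levels give for the reaction energy?

For these notes, energies are given in electronic energy at B3LYP-D3(BJ)/def2-SVP in the gas phase, unless something else is named, and a barrier is counted from the minimum at the reactant end of the path.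

Shifts go before the barriers themselves. Start with the dispersion term in the geometry's own level. At B3LYP-D3(BJ)/def2-SVP, in electronic energy, the D3(BJ) dispersion term lowers the barrier, counted from the minimum at the reactant end of the path, by 1.5 kcal/mol. Next comes a different functional with a different basis set. Set against B3LYP-D3(BJ)/def2-SVP, M06-2X/def2-TZVP//B3LYP-D3(BJ)/def2-SVP moves the barrier, counted from the minimum at the reactant end of the path, by 0.7 kcal/mol, which counts as about the same, both in electronic energy in the gas phase. Then the remaining functional on that same basis set. Set against B3LYP-D3(BJ)/def2-SVP, ωB97M-V/def2-TZVP//B3LYP-D3(BJ)/def2-SVP moves the barrier, counted from the minimum at the reactant end of the path, by 0.5 kcal/mol, which counts as about the same, both in electronic energy in the gas phase.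

Now the heights, in that same order of levels. On the geometries optimised at B3LYP-D3(BJ)/def2-SVP, the saddle point's and those of the minima on both sides, the barrier in electronic energy above the minimum at the reactant end of the path in the gas phase comes to 79.6 kcal/mol at B3LYP-D3(BJ)/def2-SVP, 81.1 kcal/mol at B3LYP/def2-SVP, 80.3 kcal/mol at M06-2X/def2-TZVP and 79.1 kcal/mol at ωB97M-V/def2-TZVP.

Reaction energies get their own paragraph, again in that order. The calculation opens the list with a reaction energy of 33.2 kcal/mol in electronic energy between the minima at the two ends of the path at B3LYP-D3(BJ)/def2-SVP in the gas phase. Next stands a reaction energy of 34.5 kcal/mol in electronic energy between the minima at the two ends of the path at B3LYP/def2-SVP//B3LYP-D3(BJ)/def2-SVP in the gas phase. Then comes a reaction energy of 27.2 kcal/mol in electronic energy between the minima at the two ends of the path at M06-2X/def2-TZVP//B3LYP-D3(BJ)/def2-SVP in the gas phase. The list closes with a reaction energy of 26.5 kcal/mol in electronic energy between the minima at the two ends of the path at ωB97M-V/def2-TZVP//B3LYP-D3(BJ)/def2-SVP in the gas phase.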